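Can you take me through this step bond by bond, starting from the structures?

Gladly, and we start with the groups at the reacting atoms. On the left stands `O=C(C(F)(F)F)[C:4]#[N+:1][S-:3]`. Its C4 bears a carbonyl group, and the other substituent on that carbonyl carbon is a trifluoromethyl group. C4 is triply bonded to N1, which carries a formal positive charge, and N1 is bonded to S3, which carries a formal negative charge. Its partner is `C/[N:6]=[CH:2]/CC(F)F`. There, N6 bears a methyl group and is doubly bonded to C2, and C2 bears one hydrogen and a methylene group, whose next carbon holds two fluorines and a hydrogen. The right side is a single neutral molecule, `C[N:6]1[C:4](C(=O)C(F)(F)F)=[N:1][S:3][C@@H:2]1CC(F)F`.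

As drawn, from left to right, this step is a 1,3-dipolar cycloaddition of a nitrile sulfide to an imine.

Two bonds form. C4-N6 joins the nitrile carbon to the imine nitrogen, and S3-C2 joins the sulfur to the imine carbon. N6-C2 drops to a single bond, and C4-N1, triple on the left, is drawn double on the right. The atoms N6, C4, N1, S3 and C2 make up a five-membered ring. The formal charges on N1 and S3 are absent from the product as drawn. C4 now has three neighbours: N1, N6 and the carbonyl carbon. N6 has three as well: the methyl carbon, C4 and C2. C2 has four different neighbours, namely hydrogen, S3, N6 and the methylene carbon, and the product is drawn with one configuration at that centre.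

The energies are electronic, in the gas phase; each reaction energy is taken between the separate, relaxed molecules of the two sides; the geometries come from B3LYP-D3(BJ)/def2-SVP and stay the same at both levels.

This step's reaction energy reads -45.7 kcal/mol at B3LYP-D3(BJ)/def2-SVP and -40.2 kcal/mol at B3LYP-D3(BJ)/def2-TZVP; the shift is +5.5 kcal/mol.

Among the 69 steps counted for this class, the shift has a median of +5.1 kcal/mol, eight of ten from +3.6 kcal/mol to +6.6 kcal/mol; this step is among those counted and lies inside that span.

On a further step of the class, add 5.1 kcal/mol to the value at B3LYP-D3(BJ)/def2-SVP, and the result estimates that step's reaction energy at B3LYP-D3(BJ)/def2-TZVP, give or take 1.5 kcal/mol, that span's farthest reach from its median; it is the shift's spread that the margin measures: how near either level comes to the true value is another matter.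

On this step: -45.7 kcal/mol plus 5.1 kcal/mol gives -40.6 kcal/mol, where B3LYP-D3(BJ)/def2-TZVP gives -40.2 kcal/mol; the two values lie 0.4 kcal/mol apart, inside the margin. B3LYP-D3(BJ)/def2-TZVP puts this step's reaction energy too high: on the same geometries ωB97M-V/def2-TZVP gives -52.1 kcal/mol.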